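Ketene pair, working notes. Start with what is drawn. In `[CH2:5]=[C:1]=O`, C5 is a methylene end with two hydrogens and nothing else, and C1 next to it is the carbonyl carbon. In `CS[CH:4]=[C:6]=O`, C4 carries the methylthio group and one hydrogen, and C6 next to it is the carbonyl carbon. The sulfur therefore sits directly on a reacting atom of one partner, while the matching end of the other partner holds hydrogens alone.

The step drawn here, read from left to right, is a [2+2] cycloaddition of two ketenes to a cyclobutane-1,3-dione.

Now the bonds. C5-C6 forms and C1-C4 forms, two new bonds, each joining the carbonyl carbon of one partner to the far end of the other. C5-C1 drops to a single bond, and so does C4-C6. Going round the ring of `CS[CH:4]1[C:1](=O)[CH2:5][C:6]1=O`, a four-membered ring as drawn, the atoms are C4, C1, C5 and C6. Both carbonyl groups stay, on C1 and C6, with the methylene group C5 between them and the methylthio group on C4.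

The saddle point and the minima on both sides were optimised at B3LYP-D3(BJ)/def2-SVP, and every other level here is a single point on those geometries. Open questions for later me: how high is the saddle point at the geometry's own level? What does each single point give for the same structures? How far do those values lie from the first one, and in which direction?

The level is B3LYP-D3(BJ)/def2-SVP in the gas phase and the energies are given in electronic energy, unless something else is named; a barrier is counted from the separated molecules. For the way up from the two ketenes, the calculation finds a 13.1 kcal/mol barrier in electronic energy above the separated molecules at B3LYP-D3(BJ)/def2-SVP in the gas phase. The single point with another functional on the same basis set gives a 16.8 kcal/mol barrier in electronic energy above the separated molecules at ωB97X-D/def2-SVP//B3LYP-D3(BJ)/def2-SVP in the gas phase. Keeping that functional and swapping the basis set gives a 17.4 kcal/mol barrier in electronic energy above the separated molecules at ωB97X-D/6-311+G(d,p)//B3LYP-D3(BJ)/def2-SVP in the gas phase.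

Now the two ends of the step, the ketenes on one side and the dione on the other. The geometry's own level has a reaction energy of -24.6 kcal/mol in electronic energy between the separate, relaxed molecules of the two sides at B3LYP-D3(BJ)/def2-SVP in the gas phase. The single point on the same basis set gives a reaction energy of -29.5 kcal/mol in electronic energy between the separate, relaxed molecules of the two sides at ωB97X-D/def2-SVP//B3LYP-D3(BJ)/def2-SVP in the gas phase. The single point with the other basis set gives a reaction energy of -25.4 kcal/mol in electronic energy between the separate, relaxed molecules of the two sides at ωB97X-D/6-311+G(d,p)//B3LYP-D3(BJ)/def2-SVP in the gas phase.

Last, the barrier shifts against the geometry's own level, in the same sequence of levels. In electronic energy in the gas phase, the change from B3LYP-D3(BJ)/def2-SVP to ωB97X-D/def2-SVP//B3LYP-D3(BJ)/def2-SVP raises the barrier, counted from the separated molecules, by 3.7 kcal/mol. For the second single point, in electronic energy in the gas phase, the change from B3LYP-D3(BJ)/def2-SVP to ωB97X-D/6-311+G(d,p)//B3LYP-D3(BJ)/def2-SVP raises the barrier, counted from the separated molecules, by 4.3 kcal/mol.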